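Two groups stand on neighbouring ring carbons of the drawn reactant, as `CN(C)C(=O)[c:9]1[c:4]([O:11][CH2:5][CH:7]=[CH2:10])[cH:12]c[cH:3][cH:2]1>>CN(C)C(=O)[C@:9]1([CH2:10][CH:7]=[CH2:5])[C:4](=[O:11])[CH:12]=C[CH:3]=[CH:2]1` shows. On the left, C9 of the benzene ring carries the dimethylamide group. Its ring neighbour C4 carries O11, and O11 links the ring to the allyl chain C5, C7, C10, which ends in the methylene carbon C10. On the right, C9 carries four carbon neighbours: the amide carbon, the ring atoms C2 and C4, and C10. O11 now stands on C4 as a carbonyl oxygen, and C5 is the methylene end of the chain.

The step drawn here, read from left to right, is a Claisen-type [3,3]-sigmatropic rearrangement of an allyl vinyl or allyl aryl ether, sulfide or amine.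

The new bond C9-C10 forms and O11-C5 breaks. In the drawing, C4-O11 rises to a double bond, C5-C7 rises to a double bond, and C7-C10 drops to a single bond.

The forecaster reasoned that the loss of the benzene ring would raise the barrier. It thought that the amide group on C9 would offset part of that cost. The forecaster expected a path in one stage. It reasoned that O11-C5 should change before C9-C10 because O11 would gain electron density on its way to a carbonyl, while the forming bond should stay long. The forecaster expected a central transition state.

Throughout, unless the sentence names something else, read every energy as electronic energy at B3LYP-D3(BJ)/def2-SVP in the gas phase and every barrier as measured from the minimum at the reactant end of the path. By bond order is meant the Wiberg bond order in the IAO basis.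

The two bonds to watch on the climb are C9-C10 and O11-C5. 27% of the way along the stretch of the path in which the bonds change, the electronic energy at B3LYP-D3(BJ)/def2-SVP in the gas phase lies 25.2 kcal/mol above the minimum at the reactant end of the path; C9-C10 measures 2.50 Å (bond order 0.11), O11-C5 measures 1.88 Å (0.57).

Do C9-C10 and O11-C5 change together or one after the other? The blind forecast that O11-C5 would change before C9-C10 along the path holds: along the path C9-C10 lags behind O11-C5. O11-C5 has made half of its change by 34% of the stretch of the path in which the bonds change, and C9-C10 has made half of its change by 64% of that stretch.

Where does the transition state lie? The transition state lies at 53% of that stretch. The blind forecast that the transition state would be central holds: at the transition state the two forming and breaking bonds stand, on average, at 56% of their change in bond order; under 40% counts as early and over 60% as late, so it is central; the per cent of the stretch measures something else, the place on the way.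

How high is the saddle point? The calculation gives a 37.3 kcal/mol barrier above the minimum at the reactant end of the path, in electronic energy at ωB97M-V/def2-TZVP//B3LYP-D3(BJ)/def2-SVP in the gas phase. Beside that figure stands a 31.0 kcal/mol barrier above the minimum at the reactant end of the path, in electronic energy at B3LYP-D3(BJ)/def2-SVP in the gas phase. The blind forecast of 35.0 kcal/mol for the barrier in electronic energy above the minimum at the reactant end of the path at B3LYP-D3(BJ)/def2-SVP in the gas phase lies 4.0 kcal/mol over the calculated value.

On the course of the bond changes, the blind forecast that the path would run in one stage holds: along the path the bonds change in one stage.

C9-C10 and O11-C5 are the bonds to read once more on the far side of the saddle point. 97% of the way along the stretch of the path in which the bonds change, the electronic energy at B3LYP-D3(BJ)/def2-SVP in the gas phase lies 19.5 kcal/mol above the minimum at the reactant end of the path; C9-C10 measures 1.66 Å (bond order 0.83), O11-C5 measures 2.59 Å (0.03).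

From the point at 97% of that stretch the energy has 8.4 kcal/mol yet to fall to the minimum at the product end of the path. The step has a reaction energy that comes to 11.1 kcal/mol between the minima at the two ends of the path, in electronic energy at B3LYP-D3(BJ)/def2-SVP in the gas phase.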